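Let us start with the bonds that have to be made and broken, and for that you need the labelled atoms in front of you: `Cl[C:7]#[N+:2][O-:8].COC(=O)[C:3](Cl)=[CH2:6]>>COC(=O)[C@@:3]1(Cl)[C:7](Cl)=[N:2][O:8][CH2:6]1`.

The step drawn here, read from left to right, is a 1,3-dipolar cycloaddition of a nitrile oxide to an alkene.

What are the two molecules? On the left stands the nitrile oxide `Cl[C:7]#[N+:2][O-:8]`, a short chain of C7, N2 and O8. C7 bears a chlorine atom and is joined to N2 by a triple bond. N2 carries a formal positive charge and is bonded to O8, which carries a formal negative charge. Its partner is the alkene `COC(=O)[C:3](Cl)=[CH2:6]`. C3 and C6 share the double bond. C6 is the methylene end, with two hydrogens on it. C3 bears a chlorine atom and a methyl ester group.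

Which bonds have to be made? Two of them. C7-C3 forms, joining the carbon of the nitrile oxide to the carbon of the alkene that holds the chlorine and the ester. O8-C6 forms, joining the oxygen to the methylene end.

And what becomes of the multiple bonds? C3-C6 drops to a single bond. C7-N2 is a triple bond on the left and a double bond on the right. Does anything break outright? As drawn, no: every atom stays bonded to the neighbours it had. The ester group and both chlorine atoms stand outside the bonds that change.

What is new in the product `COC(=O)[C@:3]1(Cl)[CH2:6][O:8][N:2]=[C:7]1Cl`? It has a five-membered ring and no formal charges. C3 now has four neighbours other than hydrogen, namely chlorine, the ester carbon, C7 and C6, and it is drawn as a stereocentre.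

In this class two molecules meet at the saddle point; level, geometries and harmonic frequencies: B3LYP-D3(BJ)/def2-SVP, gas phase; both barriers count from the separated molecules.

Zero-point energy is what a molecule's vibrations keep at absolute zero; a barrier takes in its change from starting point to saddle point.

This reaction's barrier: 4.6 kcal/mol in electronic energy, 5.4 kcal/mol with zero-point energy; the correction is +0.8 kcal/mol.

Four in five of 1,460 counted reactions of the class show a correction from +0.2 kcal/mol to +1.2 kcal/mol, median +0.8 kcal/mol.

For a further reaction of the class: its electronic barrier plus 0.8 kcal/mol, margin 0.6 kcal/mol: enough in at least four of five counted reactions.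

4.6 kcal/mol plus 0.8 kcal/mol makes 5.4 kcal/mol; computed: 5.4 kcal/mol; the gap, 0.0 kcal/mol, lies inside the margin.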